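`CC(=O)c1ccc([C-:4]([CH:8]=[CH2:6])[N+:1]#[C:5]C)cc1>>CC(=O)c1ccc([C:4]2=[CH:8][CH2:6][C:5](C)=[N:1]2)cc1`

`CO[C-:4]([CH:8]=[CH2:6])[N+:1]#[C:5]C>>CO[C:4]1=[CH:8][CH2:6][C:5](C)=[N:1]1`

Taken from left to right as drawn, the one reaction is a 1,5-electrocyclisation of a C-vinyl nitrile ylide and so is the other.

Both reactions share the same working part: a chain of five atoms, C5, N1, C4, C8 and C6, with a methyl group on C5. On the left-hand side of each reaction that chain is open. C5 and N1 share a triple bond, N1 carries a formal plus charge and C4 a formal minus charge, and C8 and C6 make up a vinyl end, with C6 as its terminal methylene carbon. On the right-hand side of each reaction stands a neutral five-membered ring of four carbons and one nitrogen. Its ring atoms, in sequence, are N1, C4, C8, C6 and C5.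

For a chemist drawing the arrows, the new bond is C5-C6, and it closes the ring. C8-C6 drops to a single bond. C4-C8 rises to a double bond. C5-N1, a triple bond on the left-hand side, is a double bond on the right-hand side. The formal charges on C4 and N1 are gone, and the drawing shows no pair of atoms losing its bond altogether.

The one group that changes is the one on C4, an atom whose bonds change, and it stands there on both sides. In the 4-acetylphenyl member, C4 bears a phenyl ring through a ring carbon, with the acetyl group at the para position of that ring. In the methoxy member, C4 bears the methoxy group through its oxygen.

The structures of reactants and products were optimised once, at B3LYP-D3(BJ)/def2-SVP, and both levels use them; only the level changes; the reaction energies stay electronic and in the gas phase; a difference of 1.0 kcal/mol or less is too close to call; above that, the lower reaction energy is the more negative or less positive one; a reaction energy is, for both members, the difference between the reactant and the product, each at its lowest located minimum, left-hand side subtracted from right-hand side.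

For the reaction energy at B3LYP/def2-SVP the calculation returns -42.0 kcal/mol for the 4-acetylphenyl member and -44.9 kcal/mol for the methoxy member; the methoxy member's reaction energy is the lower of the two, by 2.9 kcal/mol.

At B3LYP-D3(BJ)/def2-SVP the reaction energy of the 4-acetylphenyl member is -42.4 kcal/mol and that of the methoxy member -45.8 kcal/mol, so that the methoxy member lies 3.4 kcal/mol lower.

The difference, the methoxy member's reaction energy less the 4-acetylphenyl member's, is what a formal exchange would cost or give: the methoxy member's reaction forwards together with the 4-acetylphenyl member's backwards.

From B3LYP/def2-SVP to B3LYP-D3(BJ)/def2-SVP, -0.4 kcal/mol is the shift of the 4-acetylphenyl member's reaction energy and -0.9 kcal/mol that of the methoxy member's; the difference was -2.9 kcal/mol and becomes -3.4 kcal/mol: a change of 0.5 kcal/mol.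

The count for this class covers 112 pairs built from 98 reactions: this change of level shifts a reaction energy by 0.9 kcal/mol and the difference within a pair by 0.5 kcal/mol, median sizes; in eight pairs out of ten the difference changes by at most 1.0 kcal/mol; ranking is possible at B3LYP/def2-SVP for 85 pairs: at B3LYP-D3(BJ)/def2-SVP the ranking comes out the same in 77, opposite in none, too close to call in 8; that count includes this pair.

For one more pair from the class, the difference at B3LYP/def2-SVP serves as the estimate at B3LYP-D3(BJ)/def2-SVP, to within 1.0 kcal/mol eight times out of ten; the ranking is kept in 77 of 85 ranked pairs; one reaction energy alone shifts by 0.9 kcal/mol in the median, more than the 0.5 kcal/mol of a difference but short of double; agreement between the two settings is counted; the accuracy of either level is a separate matter.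

Carried over unchanged, this pair's difference would be off by 0.5 kcal/mol, within the 1.0 kcal/mol allowed; at B3LYP/def2-SVP as at B3LYP-D3(BJ)/def2-SVP, the lower reaction energy belongs to the methoxy member.

How often such an estimate holds was counted on some computed cases of the class; for further cases it may hold less often.

The reaction energies are better taken from ωB97M-V/def2-TZVP, which on the same geometries gives -52.0 kcal/mol for the 4-acetylphenyl member and -54.4 kcal/mol for the methoxy member.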